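The question is how high the barrier of the step `CCOC(=O)[C:3](=[O:10])[CH:1]=[C:7]=[O:6].C[C:9](C(F)(F)F)=[O:2]>>CCOC(=O)[C:3]1=[CH:1][C:7](=[O:6])[O:2][C@:9](C)(C(F)(F)F)[O:10]1` stands and what its transition state looks like. The forecaster could see the structures, the bonds that change, the level and the medium, but it could see no number of the calculation. As drawn, from left to right, this step is a [4+2] cycloaddition of an alpha-oxoketene with a carbonyl compound to a 1,3-dioxin-4-one. Partner A is `CCOC(=O)[C:3](=[O:10])[CH:1]=[C:7]=[O:6]`, which bears C1, C3, O6, C7 and O10, and partner B is `C[C:9](=[O:2])C(F)(F)F`, which bears O2 and C9.

Read from the drawing, two bonds form: O10-C9 and C7-O2. C3-C1 rises to a double bond, and O10-C3, C1-C7 and C9-O2 drop to single bonds. C3 carries the ester group and O10. C7 is the ketene carbon, joined to C1 and O6. C9 carries a methyl group and a trifluoromethyl group. The product holds a six-membered ring with two ring oxygen atoms. Going round that ring, the atoms are C3, C1, C7, O2, C9 and O10. The ester group stays outside this ring, and so do the methyl and trifluoromethyl groups on C9.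

The forecaster reasoned that partner A would act through the four atoms from O10 to C7 and that partner B would act through its carbonyl group. It reasoned that C7 should be strongly electrophilic because of the conjugated acyl group and the ester group on C3. The forecaster expected O2 to attack C7 at the outset. It expected O10 to swing in only later and close onto C9. The forecaster thought that the trifluoromethyl group should make C9 a good electrophile and that the same group should deplete the lone pair on O2. A transition state with C7-O2 short and O10-C9 still long should come of this. The forecaster judged that the activated ketene should help the step, but that the weakened oxygen O2 should still cost something. The forecaster concluded that the transition state would stand at a central position along the path because one bond would be largely formed and the other would be far from formed.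

What follows is electronic energy at ωB97M-V/def2-TZVP on geometries from B3LYP-D3(BJ)/def2-SVP in the gas phase wherever nothing else is named, with each barrier counted from the separated molecules. For the whole step the computed result is a reaction energy of -27.5 kcal/mol in electronic energy between the separate, relaxed molecules of the two sides at ωB97M-V/def2-TZVP//B3LYP-D3(BJ)/def2-SVP in the gas phase. The path crosses a saddle point with a single imaginary frequency of 179i cm-1, and along the path the bonds change in one stage. The calculation gives a barrier of 5.7 kcal/mol in electronic energy above the separated molecules at ωB97M-V/def2-TZVP//B3LYP-D3(BJ)/def2-SVP in the gas phase. The blind forecast of 15.0 kcal/mol for the barrier in electronic energy above the separated molecules at ωB97M-V/def2-TZVP//B3LYP-D3(BJ)/def2-SVP in the gas phase lies 9.3 kcal/mol over the calculated value.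

What does each partner pay in deformation to reach that point? The electronic distortion energy of partner B at B3LYP-D3(BJ)/def2-SVP in the gas phase, 4.7 kcal/mol, is smaller than that of partner A, 14.5 kcal/mol. The contact of the partners brings an electronic interaction energy of -19.5 kcal/mol between the two distorted partners at the transition state at B3LYP-D3(BJ)/def2-SVP in the gas phase. On the orbital side, the gap from the HOMO of partner A to the LUMO of partner B at B3LYP-D3(BJ)/def2-SVP, 5.5 eV, and the gap from the HOMO of partner B to the LUMO of partner A at B3LYP-D3(BJ)/def2-SVP, 5.7 eV, are about the same.

How far apart do the atoms of the new bonds stand at the saddle point? The optimised structure has a C7-O2 distance of 2.02 Å at the transition state. The forecast of 1.80 Å for C7-O2 is 0.22 Å shorter than the calculated value. The other new bond shows an O10-C9 distance of 2.09 Å. The forecast of 2.40 Å for O10-C9 is 0.31 Å longer than the calculated value. For scale, the finished ring has an O10-C9 distance of 1.43 Å at the product end of the path and a C7-O2 distance of 1.39 Å.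

By bond order is meant the Wiberg bond order in the IAO basis, by charge the IAO charge, at B3LYP-D3(BJ)/def2-SVP. How much charge passes between the partners? Partner A has a net charge of -0.01 e on partner A at the transition state, and partner B has a net charge of 0.01 e on partner B at the transition state. The atom O2 carries -0.37 e on O2 at the reactant end of the path and -0.40 e on O2 at the transition state.

What do the remaining bonds of the ring show at the saddle point? Within partner A the structure has C3-C1 with a bond order of 1.25, O10-C3 with a bond order of 1.60 and C1-C7 with a bond order of 1.41. The ketene end carries C7-O6 with a bond order of 2.07, and the carbonyl group of partner B carries C9-O2 with a bond order of 1.63.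

And how far have the new bonds come? The structure holds O10-C9 with a bond order of 0.21 and C7-O2 with a bond order of 0.24. O10-C9 stands at 22% of its change in bond order, and C7-O2 stands at 25% of its change in bond order. The two forming bonds have made 24% of their change in bond order on average, with a synchronicity of 0.95 at the transition state. The two bonds form more nearly in step than in the forecast, which had C7-O2 well ahead of O10-C9. On the place of the transition state along the path, the blind forecast that the transition state would be central does not hold: the transition state is early.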